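On this small ring the groups are easy to place. The reaction as drawn is `C[C@H:2]1[CH2:7][C:3](c2ccoc2)=[N:1]1>>C/[CH:2]=[N:1]/[C:3](c1ccoc1)=[CH2:7]`. The ring on the left has four atoms. C2 carries a methyl group and one hydrogen, and it is drawn as a stereocentre. C3 carries a furan ring, joined through one of that ring's carbons. C7 is a methylene with two hydrogens, bonded to both C2 and C3. N1 closes the ring, bonded to C2 and double-bonded to C3. The step drawn here, read from left to right, is a four-electron ring opening of a 1-azetine.

Now compare the two sides. C7-C2 breaks, and with it the ring is gone. C7-C3 rises to a double bond, N1-C2 rises to a double bond, and C3-N1 drops to a single bond. So one bond breaks and none forms, while the other three stay between the same atoms and change between single and double. On the right the methyl group is still on C2 and the furan ring is still on C3, and the furan ring is drawn the same on both sides. C2 is now a doubly bonded carbon and C7 is a methylene end. N1 links the two halves of the open chain.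

Now to the path. Energies are given in electronic energy at B3LYP-D3(BJ)/def2-SVP in the gas phase, unless something else is named, and a barrier is counted from the minimum at the reactant end of the path. The bond orders are of Wiberg's kind, in the IAO basis and the charges are IAO charges.

The bond to follow is the one that breaks. Look at C7-C2: at 5% of the stretch of the path in which the bonds change the electronic energy at B3LYP-D3(BJ)/def2-SVP in the gas phase is 16.0 kcal/mol above the minimum at the reactant end of the path, with C7-C2 at 1.78 Å (bond order 0.91).

Where does the transition state lie? The transition state comes at 38% of the stretch of the path in which the bonds change. How high does it stand? The calculation finds a 31.6 kcal/mol barrier in electronic energy above the minimum at the reactant end of the path at B3LYP-D3(BJ)/def2-SVP in the gas phase. Beside it stands a 34.2 kcal/mol barrier in electronic energy above the minimum at the reactant end of the path at ωB97M-V/def2-TZVP//B3LYP-D3(BJ)/def2-SVP in the gas phase. How far have the bond changes come at that point? Judged by how far the bond changes have come, the transition state is central. And where does the breaking bond C7-C2 stand in its change? C7-C2 reaches half of its change at 42% of the stretch of the path in which the bonds change. In how many stages do the bonds change? Along the path the bonds change in one stage.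

Look again at C7-C2: at 75% of the stretch of the path in which the bonds change the electronic energy at B3LYP-D3(BJ)/def2-SVP in the gas phase is 17.3 kcal/mol above the minimum at the reactant end of the path, with C7-C2 at 2.43 Å (bond order 0.16). The point at 75% of that stretch is not the path's end: its energy stands 23.6 kcal/mol above the minimum at the product end of the path. For the whole step the calculation gives a reaction energy in electronic energy between the minima at the two ends of the path at B3LYP-D3(BJ)/def2-SVP in the gas phase that comes to -6.3 kcal/mol.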